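Look at the two molecules as drawn before you think about any energy. The first is `[OH:2][CH2:4][NH2:10]`: C4 carries the hydroxyl group made of O2 and H2, the hydrogen H4, and the amino nitrogen N10. The second is `CN(C)[C:5](O)=[O:9]`: C5 is doubly bonded to O9 and also bears a hydroxyl group and a dimethylamino group. The products are `NC=O` and `CN(C)C(O)O`.

Which bonds must change? C4-H4 breaks and H4-C5 forms, so one hydrogen passes from carbon to carbon. O2-H2 breaks and H2-O9 forms, so the other hydrogen passes from oxygen to oxygen. C4-O2 rises to a double bond, and C5-O9 drops to a single bond. Count the atoms that these changes link up, namely C4, H4, C5, O9, H2 and O2, and you have a ring of six; N10 stands outside it.

What would you expect from the structures alone? A forecaster who saw no number reasoned that the ring should let both hydrogens migrate within one transition state. It reasoned that the gas phase offers nothing to support a separated ion pair, so the path should run without a hidden intermediate. The forecaster thought that the hydroxyl and dimethylamino groups on C5 feed their lone pairs into the carbonyl group, so C5 should be reluctant to take up H4. The forecaster concluded that the barrier should exceed that of a comparable transfer to an ordinary aldehyde or ketone. The forecaster argued that a reluctant carbon should push the transition state toward the product side. The forecaster judged H2 to be the mobile particle and O9 to be basic, so the oxygen-to-oxygen transfer was expected to run in front of the carbon-to-carbon one.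

Now walk along the path with me. Two conventions come in here: barriers are counted from the complex of the two partners; unless something else is named they are given in electronic energy, in the gas phase, at B3LYP-D3(BJ)/def2-SVP, and the bond orders are of Wiberg's kind, in the IAO basis.

Where do the two hydrogens stand on the climb? Keep your eye on H2 between its two oxygens and on H4 between its two carbons: at 23% of the stretch of the path in which the bonds change the electronic energy at B3LYP-D3(BJ)/def2-SVP in the gas phase is 32.7 kcal/mol above the complex of the two partners, with H4-C5 at 1.76 Å (bond order 0.09), H2-O9 at 1.38 Å (0.26), C4-H4 at 1.13 Å (0.85), O2-H2 at 1.07 Å (0.61).

Next, go to the top and look at the same four bonds again. There, at 58% of that stretch the energy is 54.5 kcal/mol, with H4-C5 at 1.39 Å (bond order 0.43), H2-O9 at 1.05 Å (0.63), C4-H4 at 1.38 Å (0.46), O2-H2 at 1.45 Å (0.23).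

Where is this point on the path? The transition state lies at 58% of the stretch of the path in which the bonds change. On its position, the blind forecast that the transition state would be late holds: judged by how far the bond changes have come, the transition state is late.

Do the four bonds change as one set or as two pairs? For the pair around H2, along the path H2-O9 and O2-H2 change together. H2-O9 reaches half of its change at 36% of the stretch of the path in which the bonds change, while H4-C5 reaches half of its change at 59% of that stretch. The sequence: the blind forecast that H2-O9 would change before H4-C5 along the path holds: along the path H2-O9 changes before H4-C5. The forecast that the path would run in one stage holds: the path has a single stage.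

How high is the top? The path's own level gives a barrier of 54.5 kcal/mol in electronic energy above the complex of the two partners at B3LYP-D3(BJ)/def2-SVP in the gas phase. A single-point energy on the same geometries yields a barrier of 57.6 kcal/mol in electronic energy above the complex of the two partners at ωB97M-V/def2-TZVP//B3LYP-D3(BJ)/def2-SVP in the gas phase. As for the height, the blind forecast of 40.0 kcal/mol for the barrier in electronic energy above the complex of the two partners at B3LYP-D3(BJ)/def2-SVP in the gas phase came out 14.5 kcal/mol too low.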